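Take a look at the step as drawn: `c1ccc(-c2c[cH:9][cH:3][cH:11][c:8]2[O:7][CH2:5][CH:10]=[CH2:2])nc1>>C1=C(c2ccccn2)[C:8](=[O:7])[C@H:11]([CH2:2][CH:10]=[CH2:5])[CH:3]=[CH:9]1`. What sits on the reacting atoms? O7 joins the allyl chain to the ring at C8, and the chain runs through C5 and C10 to the terminal methylene at C2. On one side of C8 stands C11, which carries a hydrogen; on the other stands the ring carbon with the pyridyl group. Which bonds must change? C11-C2 forms and O7-C5 breaks. C8-O7 rises to a double bond, C5-C10 rises to a double bond, and C10-C2 drops to a single bond. In the ring, C11-C8 and C11-C3 each drop to a single bond, and C3-C9 rises to a double bond. C11 ends up tetrahedral, so the product ring is no longer a benzene ring.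

The step drawn here, read from left to right, is a Claisen-type [3,3]-sigmatropic rearrangement of an allyl vinyl or allyl aryl ether, sulfide or amine.

What would you guess from this alone? The forecaster reasoned that a carbon-carbon bond would form at the expense of a carbon-oxygen bond that it mistook for the weaker of the two, though these kinds of single bond are typically about equally strong. It reasoned that the strong carbonyl group should push the step downhill as well. The forecaster argued that the lost stabilisation of the ring would eat up that gain. The step should therefore be only mildly exothermic. For the barrier, the forecaster reasoned that the transition state would partly disrupt the ring pi system. That barrier should therefore stand above the one in a simple aliphatic rearrangement of an allyl vinyl ether. The remote pyridyl group should change it only marginally.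

We now turn to the calculation, and what follows is electronic energy at ωB97M-V/def2-TZVP on geometries from B3LYP-D3(BJ)/def2-SVP in the gas phase, with each barrier counted from the reactant at its lowest located minimum, wherever nothing else is named. How high is the climb? The calculation gives a barrier of 38.4 kcal/mol at ωB97M-V/def2-TZVP//B3LYP-D3(BJ)/def2-SVP in the gas phase, in electronic energy, above the reactant at its lowest located minimum. The blind forecast of 31.0 kcal/mol for the barrier in electronic energy above the reactant at its lowest located minimum at ωB97M-V/def2-TZVP//B3LYP-D3(BJ)/def2-SVP in the gas phase lies 7.4 kcal/mol under the calculated value.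

Now walk through the kinds of energy. Next comes a barrier of 37.1 kcal/mol at ωB97M-V/def2-TZVP//B3LYP-D3(BJ)/def2-SVP in the gas phase, in electronic energy with zero-point energy, above the reactant at its lowest located minimum. Enthalpy gives a barrier of 36.7 kcal/mol at ωB97M-V/def2-TZVP//B3LYP-D3(BJ)/def2-SVP in the gas phase, in enthalpy, above the reactant at its lowest located minimum. One step on, you meet a barrier of 38.0 kcal/mol at ωB97M-V/def2-TZVP//B3LYP-D3(BJ)/def2-SVP in the gas phase, in free energy (harmonic, 1 atm), above the reactant at its lowest located minimum. Treating the low modes gives a barrier of 37.7 kcal/mol at ωB97M-V/def2-TZVP//B3LYP-D3(BJ)/def2-SVP in the gas phase, in free energy (low modes after Grimme, 1 atm), above the reactant at its lowest located minimum. And the standard state? There you read a barrier of 37.7 kcal/mol at ωB97M-V/def2-TZVP//B3LYP-D3(BJ)/def2-SVP in the gas phase, in free energy (low modes after Grimme, 1 M), above the reactant at its lowest located minimum.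

Now keep the geometries and change the level of theory. With the saddle point and the minima on both sides kept as optimised at B3LYP-D3(BJ)/def2-SVP, the barrier in electronic energy above the reactant at its lowest located minimum in the gas phase comes to 31.1 kcal/mol at B3LYP-D3(BJ)/def2-SVP, 29.8 kcal/mol at B3LYP-D3(BJ)/def2-TZVP, 38.4 kcal/mol at ωB97X-D/def2-TZVP and 38.4 kcal/mol at ωB97M-V/def2-TZVP. Taken one at a time, going from B3LYP-D3(BJ)/def2-SVP to B3LYP-D3(BJ)/def2-TZVP//B3LYP-D3(BJ)/def2-SVP, in electronic energy in the gas phase, lowers the barrier, counted from the reactant at its lowest located minimum, by 1.3 kcal/mol. Beside it, going from B3LYP-D3(BJ)/def2-SVP to ωB97X-D/def2-TZVP//B3LYP-D3(BJ)/def2-SVP, in electronic energy in the gas phase, raises the barrier, counted from the reactant at its lowest located minimum, by 7.3 kcal/mol.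

What about a surrounding medium? Going from the gas phase to a conductor-like polarizable continuum model of acetonitrile at B3LYP-D3(BJ)/def2-SVP, in electronic energy, moves the barrier, counted from the reactant at its lowest located minimum, by 0.5 kcal/mol: the two values count as about the same. Next, going from the gas phase to the SMD (solvation model based on density) continuum model of acetonitrile at B3LYP-D3(BJ)/def2-SVP, in electronic energy, moves the barrier, counted from the reactant at its lowest located minimum, by 0.0 kcal/mol: the two values count as about the same. Then, going from the gas phase to a conductor-like polarizable continuum model of toluene at B3LYP-D3(BJ)/def2-SVP, in electronic energy, moves the barrier, counted from the reactant at its lowest located minimum, by 0.3 kcal/mol: the two values count as about the same. Finally, going from the gas phase to the SMD (solvation model based on density) continuum model of toluene at B3LYP-D3(BJ)/def2-SVP, in electronic energy, moves the barrier, counted from the reactant at its lowest located minimum, by 0.1 kcal/mol: the two values count as about the same.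

Where does the step lead? The step has an 8.0 kcal/mol reaction energy at ωB97M-V/def2-TZVP//B3LYP-D3(BJ)/def2-SVP in the gas phase, in electronic energy, between the minima at the two ends of the path. The calculation finds an 8.2 kcal/mol reaction energy at ωB97M-V/def2-TZVP//B3LYP-D3(BJ)/def2-SVP in the gas phase, in electronic energy, between the reactant and the product, each at its lowest located minimum. The path shows a 7.7 kcal/mol reaction energy at B3LYP-D3(BJ)/def2-SVP in the gas phase, in electronic energy, between the minima at the two ends of the path. The blind forecast of -6.0 kcal/mol for the reaction energy in electronic energy between the reactant and the product, each at its lowest located minimum at ωB97M-V/def2-TZVP//B3LYP-D3(BJ)/def2-SVP in the gas phase lies 14.2 kcal/mol under the calculated value.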